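`c1ccc([C:6]#[N+:7][S-:4])cc1.CC(=O)OCC[C:8]#[CH:9]>>CC(=O)OCC[c:8]1[c:6](-c2ccccc2)[n:7][s:4][cH:9]1`

`c1ccc([C:6]#[N+:7][S-:4])cc1.COC(=O)CC[C:8]#[CH:9]>>COC(=O)CC[c:8]1[c:6](-c2ccccc2)[n:7][s:4][cH:9]1`

Taken from left to right as drawn, each of the two reactions is a 1,3-dipolar cycloaddition of a nitrile sulfide to an alkyne.

One swap separates the two alkynes: the acetoxymethyl member carries an acetoxymethyl group where the (methoxycarbonyl)methyl member carries a (methoxycarbonyl)methyl group. It's the ester turned round: in the acetoxymethyl group the methylene is bonded to the ester's single-bonded oxygen, in the (methoxycarbonyl)methyl group to the carbonyl carbon.

Left-hand side, both members: two molecules. One is the nitrile sulfide, with a phenyl ring on C6, C6 triple-bonded to N7, and S4 on N7, where N7 has the formal plus charge and S4 the formal minus. The other is a terminal alkyne, C8 triple-bonded to C9, with hydrogen on C9 and the chain on C8.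

Right-hand side: one molecule per member, built on an isothiazole ring of five atoms.

Two bonds form, in both members alike: C6-C8 and S4-C9. The triple bonds C6-N7 and C8-C9 are gone, and each of those atom pairs now stands in the ring. The formal charges on N7 and S4 are gone as well.

Where the changed group sits: further off from the atoms whose bonds change. On the left-hand side one methylene links it to the alkyne carbon C8; on the right-hand side that methylene links it to the ring carbon C8, the neighbour of C6 and C9.

Either member's reaction energy is a difference between the separate, relaxed molecules of the two sides: right-hand side less left-hand side; the four numbers rest on the structures optimised at B3LYP-D3(BJ)/def2-SVP; the reaction energies compared are electronic ones, for the gas phase; lower means more negative or less positive, and a lower member is named only where the two differ by more than 1.0 kcal/mol.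

At B3LYP/def2-SVP, -66.4 kcal/mol is computed as the reaction energy of the acetoxymethyl member, -64.7 kcal/mol as that of the (methoxycarbonyl)methyl member; the two differ by 1.7 kcal/mol, with the acetoxymethyl member the lower.

The reaction energies at B3LYP-D3(BJ)/def2-SVP are -79.4 kcal/mol (the acetoxymethyl member) and -78.6 kcal/mol (the (methoxycarbonyl)methyl member); neither is named as the lower, since 0.8 kcal/mol is too close to call.

The difference, the (methoxycarbonyl)methyl member's reaction energy less the acetoxymethyl member's, is what a formal exchange would cost or give: the (methoxycarbonyl)methyl member's reaction forwards together with the acetoxymethyl member's backwards.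

On going from B3LYP/def2-SVP to B3LYP-D3(BJ)/def2-SVP the reaction energy of the acetoxymethyl member shifts by -13.0 kcal/mol, the one of the (methoxycarbonyl)methyl member by -13.9 kcal/mol: the difference goes from +1.7 kcal/mol to +0.8 kcal/mol, a change of 0.9 kcal/mol.

Within the class (434 counted pairs from 325 reactions), the median sizes are 8.4 kcal/mol for the shift of a reaction energy and 0.3 kcal/mol for the change of a difference; in eight pairs out of ten the change stays at 0.9 kcal/mol or less; a lower member is named at B3LYP/def2-SVP in 262 pairs; at B3LYP-D3(BJ)/def2-SVP that member stays lower in 212, gives way in none, and the call is too close in 50; this pair is one of the pairs counted for the class.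

Looking ahead to the next pair of this class, carry the difference at B3LYP/def2-SVP over unchanged; eight times out of ten the difference at B3LYP-D3(BJ)/def2-SVP lies within 0.9 kcal/mol of that; of the 262 ranked pairs the ranking survives in 212; for a single reaction energy the median shift is 8.4 kcal/mol: at least twice a difference's 0.3 kcal/mol; whether either level is right in itself, these counts do not say.

Carried over unchanged, this pair's difference would be off by 0.9 kcal/mol, within the 0.9 kcal/mol allowed; the acetoxymethyl member lies lower at B3LYP/def2-SVP, while at B3LYP-D3(BJ)/def2-SVP no lower member can be named.

How often such an estimate holds was counted on some computed cases of the class; for further cases it may hold less often.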